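The bonds to be made and broken are read off `C[SiH:5](C)[CH2:1][C:2](C1CCC1)=[O:9]>>C[SiH:5](C)[O:9][C:2](C1CCC1)=[CH2:1]`: Si5-O9 forms and Si5-C1 breaks. As drawn, from left to right, this step is a 1,3-shift of a silyl group from carbon to oxygen. The reactant is a ketone. Its carbonyl carbon, C2, has three neighbours as drawn: the oxygen O9, the methylene carbon C1 and a cyclobutyl group. C1 links C2 to the silicon atom Si5, and the silyl group therefore stands on the carbon next to the carbonyl group. Besides C1, Si5 bears two methyl groups and one hydrogen. C1 carries two hydrogens. O9 is a terminal atom in the reactant: it is bound to C2 alone, by a double bond, and has no bond to silicon. Along the chain of the reactant, the atoms between Si5 and O9 are C1 and C2.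

The product is a silyl enol ether and an isomer of the reactant, built from the same atoms with a new connection. O9 now bridges Si5 and C2. C1 is a methylene end with its two hydrogens, bound to C2 and to no other heavy atom. Two further bonds change in the same step: C1-C2 rises to a double bond, and C2-O9 drops to a single bond. The drawn double bond of the reactant thus joins C2 and O9, and that of the product joins C1 and C2.

Several features appear unchanged on both sides of the arrow. Si5 has four neighbours in each structure, with O9 in the place that C1 holds in the reactant, and its two methyl groups and its hydrogen stay on it. C2 has three neighbours in each structure, and these are the same three atoms, the cyclobutyl group being the substituent that it bears throughout. The ring of that group has four carbons and is drawn identically in reactant and product. Neither structure carries a formal charge. The reacting atoms are therefore Si5, C1, C2 and O9, and the change amounts to one bond formed, one bond broken and two bonds changing their order.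

At B3LYP-D3(BJ)/def2-SVP in the gas phase: electronic energies, counted from the minimum at the reactant end of the path; a bond's progress is the share made of its change in Wiberg bond order between the path's two ends. The step has a barrier of 34.1 kcal/mol and a reaction energy of -7.8 kcal/mol. At the saddle point Si5-O9 measures 1.97 Å (bond order 0.42) and Si5-C1 measures 2.28 Å (bond order 0.38). The 136 steps of its class, computed alike, have a median of 54% for how far the two forming and breaking bonds have come at the saddle point, and eight of ten lie between 52% and 55%; here it is 55% on the mean: this step lies at the upper edge of that span, within a point of its end. Of these steps the half with a reaction energy of -7.9 kcal/mol or under has its saddle points at a median of 53%, the other half at 54%: within a point of each other: in this class the two halves do not part; this step is of the less downhill half. Three classes, computed alike and ordered by their median reaction energies, each with that median and, behind it, the median of how far the bonds have come at its saddle points: an intramolecular Diels-Alder reaction, 342 steps: -36.4 kcal/mol, 35%; a transfer of two hydrogens from an amine borane to an imine, 54 steps: -19.8 kcal/mol, 38%; this step's class, 136 steps: -7.9 kcal/mol, 54%. Eight of ten or more of the steps of this step's class keep within 2 points of its median; allow for as much on a next step of the class.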